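Student: The same two molecules can join in two orientations here, so how do I tell the paths apart?

Which end of the three-atom partner meets which carbon of the alkene, and what barrier does each pairing have? Begin with the drawings. The three-atom partner is `[CH:6]#[N+:3][CH2-:9]`. Its nitrogen N3 carries a formal positive charge and stands between two carbon ends: C6, which bears one hydrogen, and C9, a methylene end with a formal negative charge. The other molecule is `C[C:5](C)=[CH:2]C#N`. Its double bond joins C5, which bears two methyl groups, to C2, which bears one hydrogen and the cyano group.

Each path joins both carbon ends of the first molecule to the two alkene carbons, and a five-membered ring with one nitrogen results. The fork lies in the pairing. On path 2 the new bonds are C6-C2 and C9-C5, and the product is `C[C:5]1(C)[CH2:9][N:3]=[CH:6][C@@H:2]1C#N`. Here the methylene end is attached to the carbon with the two methyl groups. On path 1 the new bonds are C6-C5 and C9-C2, and the product is `C[C:5]1(C)[CH:6]=[N:3][CH2:9][C@@H:2]1C#N`. Here the methylene end is attached to the carbon with the cyano group. In both products the former alkene bond is drawn single, and the ring keeps a double bond between N3 and C6.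

That leaves several open questions. How close have the partners come at each saddle point? How far has each new bond developed there? How high is each barrier from the common starting point?

Take path 2 and its distances. In the optimised structure, C6-C2 at the transition state of path 2, 2.46 Å, is longer than C9-C5, 2.36 Å. Distances alone leave open how much bonding there is, and for that a definition is needed: bond orders are Wiberg bond orders in the IAO basis, at B3LYP-D3(BJ)/def2-SVP. By that measure, C6-C2 has covered 22% of the way to its product bond order at the transition state of path 2, and C9-C5 has covered 29% of the way to its product bond order.

Now path 1, with the same questions. At its saddle point, C9-C2 at the transition state of path 1, 2.64 Å, is longer than C6-C5, 2.24 Å. As for bonding, C6-C5 has covered 31% of the way to its product bond order at the transition state of path 1, while C9-C2 has covered 19% of the way to its product bond order. On where these structures lie along the way from reactants to ring, the transition state is early in both paths.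

What does ring formation release on each side? A convention comes before any energy: what follows is electronic energy at ωB97M-V/def2-TZVP on geometries from B3LYP-D3(BJ)/def2-SVP in the gas phase wherever nothing else is named, with each barrier counted from the separated molecules. For the two products, the calculation finds that the reaction energy in electronic energy between the separate, relaxed molecules of the two sides at ωB97M-V/def2-TZVP//B3LYP-D3(BJ)/def2-SVP in the gas phase on path 1, -71.3 kcal/mol, is lower than that on path 2, -69.9 kcal/mol.

Now the barriers, which are counted from the same pair of separated molecules on both paths. Computed on that footing, going from path 1 to path 2 raises the barrier in electronic energy above the separated molecules at ωB97M-V/def2-TZVP//B3LYP-D3(BJ)/def2-SVP in the gas phase by 3.0 kcal/mol, from 5.7 kcal/mol to 8.7 kcal/mol. The verdict is then brief: path 1 is favoured over path 2, of the paths computed.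

You may also ask how the barriers look at the level that produced the geometries. There, the barrier in electronic energy above the separated molecules at B3LYP-D3(BJ)/def2-SVP in the gas phase on path 2, 6.0 kcal/mol, is higher than that on path 1, 3.1 kcal/mol.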